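`C[N+:2]([B-:9](F)(F)[CH2:5][C:3](c1ccc(Br)cc1)=[CH2:4])=[CH2:8]`

You have two bonds to watch today: C4-C8 has to form and C5-B9 has to break. Here is the reaction as drawn: `C[N+:2]([B-:9](F)(F)[CH2:5][C:3](c1ccc(Br)cc1)=[CH2:4])=[CH2:8]>>C[N:2]([B:9](F)F)[CH2:8][CH2:4][C:3](c1ccc(Br)cc1)=[CH2:5]`. As drawn, from left to right, this step is a transfer of the allyl group from boron to the imine carbon within the adduct of an allylborane with an imine, over a ring of six, giving an aminoborane.

Let us read the left side atom by atom. B9 carries two fluorines and is bonded to N2 and to C5. N2 carries a methyl group and a double bond to the methylene carbon C8, and the drawing gives N2 a formal plus charge and B9 a formal minus charge. C5 is a methylene group joined to C3. C3 bears the bromophenyl ring and a double bond to the methylene end C4.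

Now the right side. C8 is a methylene group between N2 and C4. B9 keeps its two fluorines and N2, and C5 is gone from it. C3 still bears its ring, now with a double bond to C5, and the drawing shows no formal charges. The drawing asks for this as well: C3-C5 rises to a double bond, C4-C3 drops to a single bond and N2-C8 drops to a single bond.

Trace the chain yourself: from C8 through N2, B9, C5 and C3 to C4 runs one line of atoms, and C4-C8 closes it. At the transition state these reacting atoms form a ring of six atoms, a chair.

Two conventions for what comes next. Unless something else is named, an energy here is an electronic energy at B3LYP-D3(BJ)/def2-SVP in the gas phase and a barrier is counted from the minimum at the reactant end of the path. The charges are IAO charges and the bond orders are of Wiberg's kind, in the IAO basis.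

Now go to the path, and keep your eye on the pair C4 and C8 and on the pair C5 and B9. At 3% of the stretch of the path in which the bonds change, the electronic energy at B3LYP-D3(BJ)/def2-SVP in the gas phase is 1.0 kcal/mol above the minimum at the reactant end of the path, with C4-C8 at 2.62 Å (bond order 0.12), C5-B9 at 1.67 Å (0.81).

How high does the path climb? The calculation finds a 3.6 kcal/mol barrier in electronic energy above the minimum at the reactant end of the path at B3LYP-D3(BJ)/def2-SVP in the gas phase. Beside it stands a 7.0 kcal/mol barrier in electronic energy above the minimum at the reactant end of the path at ωB97M-V/def2-TZVP//B3LYP-D3(BJ)/def2-SVP in the gas phase.

Where on the way does the transition state lie? 36% of the stretch of the path in which the bonds change lies before the transition state. And how far have the bond changes come there? Judged by how far the bond changes have come at the transition state, 31% on average (under 40% early, over 60% late), the transition state is early; the per cent of the stretch says where it lies on the way, which is another measure.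

Which of the two, C4-C8 or C5-B9, has come further at that point? At the transition state, C4-C8 is further along than C5-B9.

Do the two bonds change together or one after the other? Along the path C5-B9 lags behind C4-C8. The path runs in one stage.

Now look once more at C4-C8 and C5-B9. At 100% of the stretch of the path in which the bonds change, the electronic energy at B3LYP-D3(BJ)/def2-SVP in the gas phase is 18.3 kcal/mol below the minimum at the reactant end of the path, with C4-C8 at 1.56 Å (bond order 0.96), C5-B9 at 2.52 Å (0.08). At 100% of that stretch the path is not yet at its end: the energy there lies 5.0 kcal/mol above the minimum at the product end of the path. The step as drawn has a reaction energy that comes to -23.3 kcal/mol in electronic energy between the minima at the two ends of the path at B3LYP-D3(BJ)/def2-SVP in the gas phase.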